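The ring in `O=[c:4]1[o:6][n:8][c:1]([CH2:7]c2ccc(-c3ccc(Br)cc3)cc2)[o:5]1` has five atoms. C4 carries a carbonyl oxygen and sits between O5 and O6. O6 is joined to N8, N8 to C1, and C1 closes the ring through O5. C1 also carries the methylene carbon C7, and C7 bears a biphenyl unit that ends in a bromine. The reaction as drawn is `O=[c:4]1[o:6][n:8][c:1]([CH2:7]c2ccc(-c3ccc(Br)cc3)cc2)[o:5]1>>O=[C:4]=[O:6].Brc1ccc(-c2ccc([CH2:7][N:8]=[C:1]=[O:5])cc2)cc1`. As drawn, from left to right, this step is a loss of carbon dioxide from a dioxazolone to an isocyanate (the Lossen type). Reading the two sides against each other, C7-N8 forms, while C7-C1, N8-O6 and C4-O5 break. C1-O5 rises to a double bond. O6-C4 rises to a double bond as well.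

The forecaster pictured a single event in which carbon dioxide leaves while C7 slides from C1 to N8. It reasoned that the weak N8-O6 bond and the release of carbon dioxide would make the ring ready to fall apart. It thought the benzylic carbon should be a reasonably good migrator. It also reasoned that three bonds breaking and one forming in one event would demand heavy reorganisation at C1, and that this would push the barrier up. It expected the step to release energy because carbon dioxide and an isocyanate would replace a ring with a weak nitrogen-oxygen bond, though it mistakenly took the isocyanate to be conjugated, when the saturated C7 separates that group from the biphenyl unit.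

Unless something else is named, an energy here is an electronic energy at ωB97M-V/def2-TZVP on geometries from B3LYP-D3(BJ)/def2-SVP in the gas phase, and a barrier is counted from the reactant at its lowest located minimum. The saddle point gives this step a barrier of 41.8 kcal/mol in electronic energy above the reactant at its lowest located minimum at ωB97M-V/def2-TZVP//B3LYP-D3(BJ)/def2-SVP in the gas phase. As for the climb itself, the blind forecast of 31.0 kcal/mol for the barrier in electronic energy above the reactant at its lowest located minimum at ωB97M-V/def2-TZVP//B3LYP-D3(BJ)/def2-SVP in the gas phase lies 10.8 kcal/mol under the calculated value.

That bare number is one way to quote the saddle point, and the vibrations offer others. With zero-point energy included, the step has a barrier of 38.6 kcal/mol in electronic energy with zero-point energy above the reactant at its lowest located minimum at ωB97M-V/def2-TZVP//B3LYP-D3(BJ)/def2-SVP in the gas phase. Moving on to enthalpy, the step shows a barrier of 39.2 kcal/mol in enthalpy above the reactant at its lowest located minimum at ωB97M-V/def2-TZVP//B3LYP-D3(BJ)/def2-SVP in the gas phase. In free energy with harmonic vibrations, the step has a barrier of 38.5 kcal/mol in free energy (harmonic, 1 atm) above the reactant at its lowest located minimum at ωB97M-V/def2-TZVP//B3LYP-D3(BJ)/def2-SVP in the gas phase. The other standard state gives a barrier of 38.5 kcal/mol in free energy (harmonic, 1 M) above the reactant at its lowest located minimum at ωB97M-V/def2-TZVP//B3LYP-D3(BJ)/def2-SVP in the gas phase.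

The treatment of low modes after Grimme gives each vibration an entropy between that of a harmonic oscillator and that of a free rotor, closer to the rotor the softer the vibration, while zero-point energy and enthalpy stay harmonic. With that treatment the step has a barrier of 38.2 kcal/mol in free energy (low modes after Grimme, 1 atm) above the reactant at its lowest located minimum at ωB97M-V/def2-TZVP//B3LYP-D3(BJ)/def2-SVP in the gas phase. Its other standard state gives a barrier of 38.2 kcal/mol in free energy (low modes after Grimme, 1 M) above the reactant at its lowest located minimum at ωB97M-V/def2-TZVP//B3LYP-D3(BJ)/def2-SVP in the gas phase.

The count of the barrier can also start at the minimum that the path itself reaches on the reactant side. That zero gives a barrier of 41.8 kcal/mol in electronic energy above the minimum at the reactant end of the path at ωB97M-V/def2-TZVP//B3LYP-D3(BJ)/def2-SVP in the gas phase.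

This step leads to a reaction energy in electronic energy between the minima at the two ends of the path at ωB97M-V/def2-TZVP//B3LYP-D3(BJ)/def2-SVP in the gas phase that comes to -39.7 kcal/mol. The same path also carries a reaction energy in electronic energy between the minima at the two ends of the path at B3LYP-D3(BJ)/def2-SVP in the gas phase that comes to -44.8 kcal/mol. Last comes a reaction energy in electronic energy between the separate, relaxed molecules of the two sides at ωB97M-V/def2-TZVP//B3LYP-D3(BJ)/def2-SVP in the gas phase that comes to -35.3 kcal/mol. The blind forecast of -40.0 kcal/mol for the reaction energy in electronic energy between the separate, relaxed molecules of the two sides at ωB97M-V/def2-TZVP//B3LYP-D3(BJ)/def2-SVP in the gas phase lies 4.7 kcal/mol under the calculated value.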